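`COc1cccc2c1C(N[CH2:2][C@@:9]1([c:3]3ccccc3)[CH2:6][CH2:8][C@@H:4]([O:1]C(=O)N(C)CCN(C)C)[CH2:5][CH2:7]1)=NS2(=O)=O`

A: Start with the groups beside the moving part. C9 carries a phenyl ring through C3 and a methylene, C2, whose nitrogen leads to a fused ring system holding a sulfonyl group and a methoxy-bearing benzene.

B: At the far end, C4 carries O1 of a carbamate, whose nitrogen bears a methyl and a dimethylaminoethyl chain. Here is the drawing. `COc1cccc2c1C(N[CH2:2][C@@:9]1([c:3]3ccccc3)[CH2:6][CH2:8][C@@H:4]([O:1]C(=O)N(C)CCN(C)C)[CH2:5][CH2:7]1)=NS2(=O)=O`

A: The moving part runs C9-C7-C5-C4-C8-C6 and closes back on C9, with both substituted carbons inside it.

B: The step is a cyclohexane ring passing out of its chair.

A: What produced the energies?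

B: Behind coordinates and energies stands OrbMol v2, which is a neural network potential.

A: Where does the ring begin and end?

B: The chair is the one in which C2 on C9 is axial, C3 on C9 is equatorial and O1 on C4 is equatorial. Whether this chair is the lower of the two was not computed. A chair lies at the start and a twist-boat at the end.

A: What did the forecaster reason from the drawing alone?

B: The forecaster started from the bare ring, where leaving a chair meant passing a pinched form with several ring bonds forced toward eclipsing. It then judged that the substituents adjusted this baseline only a little. C2 sat axial on quaternary C9, with gauche contacts to the ring and syn-axial contacts to hydrogens two atoms away, while the phenyl could not turn freely beside its geminal neighbour, and the forecaster reasoned that twisting let the axial group splay outward and relieved part of that strain, trimming both the barrier and the end energy. Against this it weighed the stiff torsions around C9, which resisted flattening, though the path could put the pinch nearer C4, which carried only the carbamate oxygen. O1 could stay pseudo-equatorial in the twist-boat and added little. The long side chains, it thought, mattered mainly in the gas phase, where disturbing any folding of the amidine arm against the carbamate or phenyl added a small penalty. It therefore settled on a barrier near that of the parent ring and an end state somewhat above the start.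

A: And the calculation?

B: Counting starts at the starting minimum, in gas-phase electronic energy, unless noted. The search located a saddle point 10.9 kcal/mol above the start in electronic energy. The barrier comes from one starting conformer.

A: What do the vibrational terms add?

B: They give 10.9 kcal/mol as the free energy of activation at 298 K (low modes treated after Grimme). The forecast of 10.5 kcal/mol for the barrier in electronic energy ended up 0.4 kcal/mol too low.

A: How does the ring's shape change along the path?

B: The total pucker of the ring goes from 0.57 Å in the chair to 0.58 Å in the transition structure and to 0.80 Å in the twist-boat.

A: And the end of the step?

B: The second minimum sits 4.0 kcal/mol above the first in electronic energy. In free energy at 298 K, end minus start is 4.0 kcal/mol. On end minus start in electronic energy the forecaster offered 5.0 kcal/mol, which is 1.0 kcal/mol too high. The profile also gives 6.9 kcal/mol in electronic energy for the reverse step.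

A: What target stands behind these energies?

B: The potential approximates ωB97M-V/def2-TZVPD.

A: And what comes after the twist-boat?

B: The step stops before the inverted chair, which was not computed.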